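`CC(C)O/[CH:1]=[CH:9]/[CH2:7][O:2][C:5]#[N:6]`

Start with what sits on the atoms. C1 carries an isopropoxy group through its oxygen, plus one hydrogen, and it is one end of the carbon-carbon double bond to C9. C9 carries one hydrogen and is bonded to the methylene carbon C7. C7 is bonded to O2, O2 is bonded to C5, and C5 is the carbon of a cyano group whose nitrogen is N6. Note to self: on the three-carbon chain C1, C9, C7, the isopropoxy group is the only group other than hydrogen. The double bond is drawn trans, with the isopropoxy group and C7 on opposite sides of it. With its labels, the reactant is `CC(C)O/[CH:1]=[CH:9]/[CH2:7][O:2][C:5]#[N:6]`.

Now the step itself. N6-C1 forms, so the nitrogen end of the cyano group ends up on the carbon that holds the isopropoxy group, and O2-C7 breaks. The reacting atoms C1, C9, C7, O2, C5 and N6 form a ring of six atoms at the transition state. Along the chain, C7-C9 rises to a double bond and C9-C1 drops to a single bond. On the other side of the ring, C5-O2 rises to a double bond and N6-C5 goes from triple to double.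

The product is `[CH2:7]=[CH:9][C@H:1]([N:6]=[C:5]=[O:2])OC(C)C`. The isopropoxy group stays on C1, its bond to that carbon untouched. C1 keeps its hydrogen and now also holds N6 and a vinyl group made of C9 and C7, with C7 as the methylene end. That makes four different groups on C1, a stereocentre as drawn; the reactant has none. N6, C5 and O2 make up an isocyanate group, attached through nitrogen, and O2 is its terminal atom.

This reaction's class has a card, which rests on 46 reactions of our own computing; each is, as drawn, a [3,3]-sigmatropic rearrangement of an allylic cyanate or thiocyanate to an isocyanate or isothiocyanate, and has a path that joins its two ends; all of them vary in the (E) group on the end carbon of the allyl part of the cyanate. The level is ωB97M-V/def2-TZVP//B3LYP-D3(BJ)/def2-SVP in the gas phase, the energies are electronic, and a barrier counts from the minimum at the reactant end of the path. The card's barriers have a median of 18.0 kcal/mol; eight of ten lie between 13.1 kcal/mol and 19.0 kcal/mol. The card's test on itself: each member is left out in turn and given the median of the others; the mean absolute error is 1.6 kcal/mol, and 76% of the estimates lie within two kcal/mol. Left out in its turn, this reaction is given 18.0 kcal/mol. The barrier from the calculation itself is 10.7 kcal/mol. Among the card's barriers this one lies under the lower end of the span that holds eight of ten. The estimate is 7.3 kcal/mol too high; this miss is larger than the card's mean error, 1.6 kcal/mol. At the saddle point, for N6-C1 the card's middle eight tenths run from 2.42 Å to 2.59 Å, the card's estimate is 2.49 Å, the calculated length 2.70 Å; for O2-C7 the card's middle eight tenths run from 2.03 Å to 2.10 Å, the card's estimate is 2.06 Å, the calculated length 2.04 Å. By how far its bonds have changed, this is an early transition state.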